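Notes on this step, straight from the drawing: `CC/[CH:3]=[N+:1](/C)[O-:9].C[C:5](C=O)=[CH2:7]>>CC[C@@H:3]1[N:1](C)[O:9][CH2:7][C@@:5]1(C)C=O`. In the left partner, `CC/[CH:3]=[N+:1](/C)[O-:9]`, C3 carries one hydrogen and an ethyl group and is double-bonded to N1. N1 carries a methyl group and O9, and the formal charges sit on that pair: plus on N1, minus on O9. In the right partner, `C[C:5](C=O)=[CH2:7]`, the reacting double bond is C5-C7. C5 carries a methyl group and a formyl group, and C7 is a plain methylene end.

As drawn, from left to right, this step is a 1,3-dipolar cycloaddition of a nitrone to an alkene.

Reading across the arrow, two bonds form, C3-C5 and O9-C7. C3-N1 drops to a single bond, and C5-C7 drops to a single bond. N1-O9 is drawn single on both sides. The product `CC[C@@H:3]1[N:1](C)[O:9][CH2:7][C@@:5]1(C)C=O` holds a five-membered ring. Walking around it: N1, O9, C7, C5, C3, and back to N1. C3 keeps its ethyl group, N1 keeps its methyl group, and C5 keeps its methyl and formyl groups. The formal charges are gone.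

Two conventions before any numbers. By bond order is meant the Wiberg bond order in the IAO basis. Here the level is B3LYP-D3(BJ)/def2-SVP in the gas phase, energies are told in electronic energy and a barrier is measured from the complex of the two partners, save where something else is named.

Now the path. Keep an eye on C3-C5 and O9-C7: once 26% of the stretch of the path in which the bonds change lies behind, the electronic energy at B3LYP-D3(BJ)/def2-SVP in the gas phase has come to 9.1 kcal/mol above the complex of the two partners; C3-C5 measures 2.68 Å (bond order 0.10), O9-C7 measures 2.11 Å (0.25).

Do C3-C5 and O9-C7 change together or one after the other? Along the path C3-C5 lags behind O9-C7. Bond by bond, O9-C7 has made half of its change by 46% of the stretch of the path in which the bonds change, and C3-C5 has made half of its change by 68% of that stretch. Along the path the bonds change in one stage.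

Where does the transition state lie? 49% of the stretch of the path in which the bonds change lies before the transition state. How far have the two forming bonds come there? At the transition state the two forming bonds stand, on average, at 42% of their change in bond order; under 40% counts as early and over 60% as late, so it is central; the per cent of the stretch measures something else, the place on the way. And which one stands in front at that point? At the transition state, C3-C5 is less advanced than O9-C7. What do C3-C5 and O9-C7 measure there? Once 49% of the stretch of the path in which the bonds change lies behind, the electronic energy at B3LYP-D3(BJ)/def2-SVP in the gas phase has come to 13.8 kcal/mol above the complex of the two partners; C3-C5 measures 2.44 Å (bond order 0.26), O9-C7 measures 1.80 Å (0.55).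

In the transition state the reacting atoms form a ring of five atoms. Its shape is endo, with the formyl group on the alkene pointing to the side of the dipole's middle atom, and s-cis, with the oxygen of that carbonyl group on the same side of its bond to C5 as the double bond C5-C7. The climb to it comes out as a barrier of 13.8 kcal/mol above the complex of the two partners, in electronic energy at B3LYP-D3(BJ)/def2-SVP in the gas phase, with a barrier of 15.9 kcal/mol above the complex of the two partners, in electronic energy at ωB97M-V/def2-TZVP//B3LYP-D3(BJ)/def2-SVP in the gas phase right beside it.

Then look at C3-C5 and O9-C7 again: once 98% of the stretch of the path in which the bonds change lies behind, the electronic energy at B3LYP-D3(BJ)/def2-SVP in the gas phase has come to 7.4 kcal/mol below the complex of the two partners; C3-C5 measures 1.74 Å (bond order 0.83), O9-C7 measures 1.45 Å (0.93).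

The point at 98% of that stretch is not the path's end: its energy stands 6.7 kcal/mol above the minimum at the product end of the path. The calculation assigns the step a -14.1 kcal/mol reaction energy between the minima at the two ends of the path, in electronic energy at B3LYP-D3(BJ)/def2-SVP in the gas phase.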